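`[H]/N=[C:2]1/CCC[CH2:9][O:4]1`

The bonds to be made and broken, C2-H9 to be made, C9-H9 and C2-O4 to be broken, stand between the named atoms of `[H]/N=[C:2]1/CCC[CH2:9][O:4]1>>[H]/N=[CH:2]/CCC[CH:9]=[O:4]`. A class here gathers steps in which the same bonds change; in this step a carbon-hydrogen bond forms, a carbon-hydrogen bond breaks, a carbon-oxygen bond breaks and a carbon-oxygen single bond becomes a double bond; its fellow members are steps that start from one molecule, from two public data sets, recomputed here. Of a structure only the changing bonds, and which of them have an atom in common, decide on membership; 9 non-hydrogen atoms is the largest member's size.

The reactant is a six-membered ring of five carbons and one oxygen. O4 is the ring oxygen, bonded to C2 and to C9. C2 bears no hydrogen: its neighbours are O4, a ring methylene carbon and an exocyclic imine nitrogen, joined to C2 by a double bond and carrying one hydrogen. C9 is a methylene carbon bonded to O4 and to a further ring methylene carbon, and H9 is one of its two hydrogens. Three methylene carbons link C2 to C9 along the remainder of the ring. In the one step, C2-H9 forms, C9-H9 breaks, C2-O4 breaks and C9-O4 rises to a double bond. At the saddle point the reacting atoms C2, H9, C9 and O4 form a ring of four atoms. The product is an open chain with two new ends: C2 is an imine carbon bearing the former H9, and C9 is an aldehyde carbon with one hydrogen and a double bond to O4.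

In this class one molecule passes through the saddle point; its barriers here are measured from the minimum at the reactant end of the path, at B3LYP-D3(BJ)/def2-SVP, gas phase, on that level's own geometries and harmonic frequencies. A barrier with zero-point energy is the electronic barrier plus the change in the energy that vibrations retain at absolute zero. This step's barrier is 83.1 kcal/mol in electronic energy and 77.7 kcal/mol with zero-point energy: a correction of -5.4 kcal/mol. Over 63 counted steps of the class: a median correction of -4.3 kcal/mol, -5.5 kcal/mol to -3.4 kcal/mol for four in five; this step's correction lies inside that range. The rule to carry over: electronic barrier less 4.3 kcal/mol gives the barrier with zero-point energy, within 1.2 kcal/mol for at least four in five counted steps. What the median correction gives here, 78.8 kcal/mol, misses the computed 77.7 kcal/mol by 1.1 kcal/mol: inside the margin.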